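Bonds to account for in `C[C:6]#[N+:2][CH2-:3].COC[CH:9]=[C:1](C)C>>COC[C@H:9]1[C:6](C)=[N:2][CH2:3][C:1]1(C)C`: C6-C9 forms and C3-C1 forms, both in the same step, C9-C1 drops to a single bond, and C6-N2 drops from a triple to a double bond. Each of the two ends of `[CH2-][N+]#CC` picks up one alkene carbon. The drawn product, `COC[C@H]1C(C)=NCC1(C)C`, has a five-membered ring containing one nitrogen.

Now the one change. The methoxymethyl partner is `COCC=C(C)C` and the cyanomethyl partner is `CC(C)=CCC#N`; the other member, written out, is `C[C:6]#[N+:2][CH2-:3].C[C:1](C)=[CH:9]CC#N>>C[C:6]1=[N:2][CH2:3][C:1](C)(C)[C@H:9]1CC#N`. The varied group sits on C9, an atom that gains a bond. C1, next to it, carries two methyl groups in both members.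

Questions to keep in front of me. What does swapping that group do to the barrier? Does anything move at C6-C9, the new bond on the carbon bearing the group? Does anything move at C3-C1, the new bond one atom away from it?

For the energies, the setting, unless another is named: electronic energy, ωB97M-V/def2-TZVP//B3LYP-D3(BJ)/def2-SVP, the gas phase, with a barrier measured from the separated molecules. On the barrier, the calculation has it that going from the cyanomethyl member to the methoxymethyl member raises the barrier in electronic energy above the separated molecules at ωB97M-V/def2-TZVP//B3LYP-D3(BJ)/def2-SVP in the gas phase by 2.4 kcal/mol, from 7.1 kcal/mol to 9.5 kcal/mol. Beside that, the barrier in electronic energy above the separated molecules at B3LYP-D3(BJ)/def2-SVP in the gas phase for the methoxymethyl member, 5.4 kcal/mol, is higher than that for the cyanomethyl member, 3.8 kcal/mol.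

Next the two saddle points, member by member. A note for later: by bond order is meant the Wiberg bond order in the IAO basis, at B3LYP-D3(BJ)/def2-SVP. In the optimised structures, the methoxymethyl member shows C6-C9 at 2.42 Å and C3-C1 at 2.52 Å at the transition state of the methoxymethyl member. The cyanomethyl member shows C6-C9 at 2.44 Å and C3-C1 at 2.44 Å at the transition state of the cyanomethyl member.

Start at the carbon bearing the group: the two members are about the same in the C6-C9 distance, the mean share of their change in bond order that the two forming bonds have made and the synchronicity, all at the transition state. Then C3-C1: C3-C1 at the transition state of the cyanomethyl member, 2.44 Å, is shorter than that bond at the transition state of the methoxymethyl member, 2.52 Å.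

How do the two bonds stand against each other inside each member? C6-C9 and C3-C1 are about equally far along at the transition state of the methoxymethyl member, and at the transition state of the cyanomethyl member, C3-C1 and C6-C9 are about equally far along. Where on the path do these saddle points fall? The transition state is early in both members.

And where does the step end? As computed, the reaction energy in electronic energy between the separate, relaxed molecules of the two sides at ωB97M-V/def2-TZVP//B3LYP-D3(BJ)/def2-SVP in the gas phase for the cyanomethyl member, -77.3 kcal/mol, and that for the methoxymethyl member, -77.2 kcal/mol, are about the same.

Which distance at the transition state goes with the barrier in this pair?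

In this pair the lower barrier in electronic energy above the separated molecules at ωB97M-V/def2-TZVP//B3LYP-D3(BJ)/def2-SVP in the gas phase goes with the shorter C3-C1 distance at the transition state.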